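Here is today's case on the board: `C1CCCCN=C1c1c(C)n[nH][c:1]1[O-:5].Fc1ccc([CH2:3][Br:6])cc1>>C1CCCCN=C1c1[c:1]([O:5][CH2:3]c2ccc(F)cc2)[nH]nc1C.[Br-:6]`. Seeing these structures, the forecaster thought that the anionic oxygen O5 should attack C3 from the back and push bromide out in one step. The drawing shows a substitution of halide by an aryloxide. What can you read off the drawing yourself? The substrate bears its negative charge on O5, which is bonded to C1. O5-C3 forms and C3-Br6 breaks. In the product, O5 is joined to C3 and bromide stands alone as an ion.

How high should the barrier be? The forecaster reasoned that the charge on O5 would spread over the ring and into the imine group. It thought that this would weaken the oxygen as a nucleophile and raise the barrier. Against that, the forecaster argued that the benzene ring should support the transition state at the benzylic carbon and that bromide should leave well. The forecaster assumed that reaching a collinear approach would cost a little extra. Out of these opposing pulls the forecaster inferred one figure for the barrier.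

And the two bonds at the transition state? The forecaster reasoned that a delocalized anion turning into the much weaker bromide should make the step exothermic. It concluded that the transition state should come somewhat early, with C3-Br6 stretched and O5-C3 still long.

Now leave the forecast and open the calculation. The origin of the coordinates and energies is a neural network potential, OrbMol v2. Note the convention before any energy appears: gas-phase free energy (1 atm, 298 K, low modes after Grimme) is meant, measured from the partners' complex, unless said otherwise. So how high is the step? The calculation arrives at a 16.1 kcal/mol barrier. The blind forecast of 11.0 kcal/mol for the barrier was 5.1 kcal/mol too low. A single starting conformer lies behind the barrier.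

What does the saddle point look like? For what comes next, GFN2-xTB yielded both the charges and the Wiberg bond orders. The computed structure shows an O5-C3 bond order of 0.29 at the saddle point beside a C3-Br6 bond order of 0.46, and the oxygen's bond to the ring shows a C1-O5 bond order of 1.32. How are the three reacting atoms lined up? You find O5-C3-Br6 at 163° at the saddle point. And where does the charge go? The substrate has given up charge at the transition state, and the fluorobenzyl bromide has taken up charge at the transition state.

Now you can put lengths on the two bonds. Take the one that forms: the product has O5-C3 of length 1.45 Å at the end of the path, and the saddle point has O5-C3 measuring 2.07 Å at the transition state. The guess of 2.03 Å for O5-C3 proved 0.04 Å too short. Then take the one that breaks: the reactant has a C3-Br6 separation of 1.98 Å at the path's reactant end, and the saddle point has C3-Br6 measuring 2.48 Å in the transition state. The guess of 2.35 Å for C3-Br6 lay 0.13 Å too short. The potential imitates ωB97M-V with def2-TZVPD.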